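Student: How far along its path does the saddle point of this step lie, and does it stand with the others of its class?

Tutor: Begin with the bonds in `[CH:7]#[N+:9][NH-:2].C/[CH:8]=[N:5]/c1ccc(Cl)cc1>>C[C@@H:8]1[NH:2][N:9]=[CH:7][N:5]1c1ccc(Cl)cc1`: C7-N5 forms and N2-C8 forms, while C7-N9 drops to a double bond and N5-C8 drops to a single bond. The step drawn here, read from left to right, is a 1,3-dipolar cycloaddition of a nitrile imine to an imine.

Let us go through the partners slowly, atom by atom. Take the nitrile imine, `[CH:7]#[N+:9][NH-:2]`. C7 carries one hydrogen and is joined to N9 by a triple bond. N9 bears a formal positive charge, carries no hydrogen, and is joined to N2 by a single bond. N2 carries one hydrogen and bears a formal negative charge. Each end of this chain of three atoms, C7 and N2, therefore has hydrogen as its one substituent.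

Now the imine, `C/[CH:8]=[N:5]/c1ccc(Cl)cc1`. C8 carries a methyl group and one hydrogen, and it is joined to N5 by a double bond. N5 carries a para-chlorophenyl group. The chlorine stands on that benzene ring, and no reacting atom carries it.

Which ends meet? C7 of the nitrile imine joins N5 of the imine, and N2 of the nitrile imine joins C8 of the imine. At the transition state the reacting atoms form a ring of five atoms: C7, N9, N2, C8 and N5.

Now walk round the product, `C[C@@H:8]1[NH:2][N:9]=[CH:7][N:5]1c1ccc(Cl)cc1`, starting at C8. C8 is joined to N2, N2 to N9, N9 to C7, C7 to N5, and N5 back to C8. The one double bond of that ring lies between N9 and C7. C8 keeps its methyl group and its hydrogen, and it is drawn as a stereocentre. N2 and C7 each keep their hydrogen, and N5 keeps its para-chlorophenyl group. Every atom of both reactants ends up in the product, and no hydrogen moves from one atom to another. The formal charges on N9 and N2 are absent from the product. N9-N2 is drawn as a single bond on both sides of the arrow.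

Counted from the complex of the two partners, the energies are electronic, at B3LYP-D3(BJ)/def2-SVP in the gas phase; how far a bond has come is measured by the share made of its change in Wiberg bond order from end to end of the path. The barrier comes to 9.9 kcal/mol, the reaction energy to -48.9 kcal/mol. At the saddle point C7-N5 measures 2.00 Å (bond order 0.36) and N2-C8 measures 2.54 Å (bond order 0.13). 23%: so far, on the mean, the two forming bonds have come at the saddle point; over 39 steps of the class, computed alike, the median is 21%, and the middle eight tenths run from 19% to 24%: this step lies at the upper edge of that span, within a point of its end. Of these steps the half with a reaction energy of -52.4 kcal/mol or under has its saddle points at a median of 20%, the other half at 22%: 2 points apart, the more downhill half the less far along, but step by step the tie is weak (a correlation of +0.39 between reaction energy and progress; under +0.50): in this class the two halves do not part clearly; this step is of the less downhill half. Beside two other classes computed alike, from the most downhill on, each with its median reaction energy and the median of how far the bonds have come at its saddle points: this step's class, 39 steps: -52.4 kcal/mol, 21%; a four-electron ring opening of a 2H-oxete, 216 steps: -27.6 kcal/mol, 48%; a four-centre elimination of a hydrogen halide, 60 steps: +14.1 kcal/mol, 50%. Within 3 points of the median of this step's class: there lie eight of ten or more of its steps, and so much a next step of the class has to allow for.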